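`C/[CH:7]=[CH:8]/[CH:6]=[CH:1]/c1ccccc1.N#C[C:3]#[C:4]C#N`

Notes to self on what "the barrier" means for this step. Read the structures before anything else. On the chain, C7 carries a methyl group and C1 carries a phenyl ring. On the triple bond, C3 and C4 each carry one cyano group. The whole step as drawn is `C/[CH:7]=[CH:8]/[CH:6]=[CH:1]/c1ccccc1.N#C[C:3]#[C:4]C#N>>C[C@H:7]1[CH:8]=[CH:6][C@@H:1](c2ccccc2)[C:4](C#N)=[C:3]1C#N`. C7-C3 forms and C1-C4 forms, so a ring of six atoms closes. C8-C6 rises to a double bond, C7-C8 and C6-C1 each drop to a single bond, and C3-C4 goes from triple to double as drawn. The step drawn here, read from left to right, is a Diels-Alder reaction with an alkyne as the dienophile.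

Now the forecaster's thinking. The forecaster reasoned that the two cyano groups pull electron density out of the triple bond. The forecaster argued that the methyl group and the phenyl group, more weakly, enrich the diene. That pairing should help the barrier. An alkyne would be a slightly weaker partner than an alkene, and the diene should pay a small cost to turn cisoid. The phenyl ring should also lose some conjugation on the way up. For the reaction energy, the forecaster reasoned that two pi bonds are traded for two new sigma bonds. Using up a triple bond would pay off more than an alkene partner. Lost phenyl conjugation and added substituents should trim that gain slightly.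

On to the calculation. The setting, unless another is named: electronic energy, ωB97M-V/def2-TZVP//B3LYP-D3(BJ)/def2-SVP, the gas phase, with a barrier measured from the separated molecules. The calculation gives a 13.2 kcal/mol barrier at ωB97M-V/def2-TZVP//B3LYP-D3(BJ)/def2-SVP in the gas phase, in electronic energy, above the separated molecules. For the climb itself, the blind forecast of 15.0 kcal/mol for the barrier in electronic energy above the separated molecules at ωB97M-V/def2-TZVP//B3LYP-D3(BJ)/def2-SVP in the gas phase was 1.8 kcal/mol too high, which counts as a hit.

Now the other kinds of energy, one at a time. Zero-point energy is the vibrational energy that a molecule keeps even in its lowest state. With that term in place the saddle point stands at a 14.1 kcal/mol barrier at ωB97M-V/def2-TZVP//B3LYP-D3(BJ)/def2-SVP in the gas phase, in electronic energy with zero-point energy, above the separated molecules. Next in line is a 13.5 kcal/mol barrier at ωB97M-V/def2-TZVP//B3LYP-D3(BJ)/def2-SVP in the gas phase, in enthalpy, above the separated molecules. Then comes free energy, where the harmonic treatment has a 25.6 kcal/mol barrier at ωB97M-V/def2-TZVP//B3LYP-D3(BJ)/def2-SVP in the gas phase, in free energy (harmonic, 1 atm), above the separated molecules. Treating the low modes after Grimme makes it a 26.3 kcal/mol barrier at ωB97M-V/def2-TZVP//B3LYP-D3(BJ)/def2-SVP in the gas phase, in free energy (low modes after Grimme, 1 atm), above the separated molecules. With the other standard state the harmonic treatment gives a 23.7 kcal/mol barrier at ωB97M-V/def2-TZVP//B3LYP-D3(BJ)/def2-SVP in the gas phase, in free energy (harmonic, 1 M), above the separated molecules. The low-mode treatment in that state comes to a 24.4 kcal/mol barrier at ωB97M-V/def2-TZVP//B3LYP-D3(BJ)/def2-SVP in the gas phase, in free energy (low modes after Grimme, 1 M), above the separated molecules.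

From where is all this counted? So far, from the separated molecules. The complex of the two partners is the other zero. From there the calculation has a 15.1 kcal/mol barrier at ωB97M-V/def2-TZVP//B3LYP-D3(BJ)/def2-SVP in the gas phase, in electronic energy, above the complex of the two partners. The low-mode free energy from that same complex comes out as a 17.1 kcal/mol barrier at ωB97M-V/def2-TZVP//B3LYP-D3(BJ)/def2-SVP in the gas phase, in free energy (low modes after Grimme, 1 M), above the complex of the two partners. Counted from the complex of the two partners the barrier in electronic energy at B3LYP-D3(BJ)/def2-SVP in the gas phase is 4.9 kcal/mol higher than counted from the separated molecules. The depth of the complex is no sharp number here: in a double-zeta basis close partners borrow each other's basis functions, and that lowers both the complex and the transition state by a few kcal/mol against the separated molecules.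

Last, where the step leads. The path has a -64.9 kcal/mol reaction energy at ωB97M-V/def2-TZVP//B3LYP-D3(BJ)/def2-SVP in the gas phase, in electronic energy, between the minima at the two ends of the path. It also has a -54.9 kcal/mol reaction energy at B3LYP-D3(BJ)/def2-SVP in the gas phase, in electronic energy, between the minima at the two ends of the path. The two sides show a -66.9 kcal/mol reaction energy at ωB97M-V/def2-TZVP//B3LYP-D3(BJ)/def2-SVP in the gas phase, in electronic energy, between the separate, relaxed molecules of the two sides. The blind forecast of -50.0 kcal/mol for the reaction energy in electronic energy between the separate, relaxed molecules of the two sides at ωB97M-V/def2-TZVP//B3LYP-D3(BJ)/def2-SVP in the gas phase was 16.9 kcal/mol too high.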